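Take the reactant end of the path, where the two partners of the step `c1ccc([N-:8][N+:5]#[CH:3])cc1.CC(=O)N[CH:4]=[CH2:2]>>CC(=O)N[C@@H:4]1[CH:3]=[N:5][N:8](c2ccccc2)[CH2:2]1` are still unjoined. The step drawn here, read from left to right, is a 1,3-dipolar cycloaddition of a nitrile imine to an alkene.

The first partner carries a chain of three atoms. C3 is a terminal carbon with one hydrogen, tied by a triple bond to N5, which bears the formal positive charge; N8 bears the formal negative charge and the phenyl group. The second partner is an alkene: C4 carries the nitrogen of the acetamide group and is double-bonded to C2, a methylene end. Two bonds must form, C3-C4 and N8-C2. Between them they close a five-membered ring of C2, C4, C3, N5 and N8. The phenyl group is drawn on N8 on both sides of the arrow, and the acetamide group on C4. As drawn, C4-C2 drops to a single bond, and C3-N5 goes from a triple bond in the partner to a double bond in the ring. N5 stands between C3 and N8 in the partner and in the ring alike.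

From here on the discussion rests on the calculation. The level is B3LYP-D3(BJ)/def2-SVP in the gas phase, the energies are given in electronic energy and a barrier is counted from the complex of the two partners, unless something else is named. The bond orders are of Wiberg's kind, in the IAO basis and the charges are IAO charges.

The atoms to watch are C3 and C4 in one pair, N8 and C2 in the other. 4% into the stretch of the path in which the bonds change, the electronic energy at B3LYP-D3(BJ)/def2-SVP in the gas phase stands at 8.0 kcal/mol above the complex of the two partners; C3-C4 is 2.63 Å long (bond order 0.06), N8-C2 is 2.66 Å long (0.06).

Between the two ends of the path stands a single crest. Where does the transition state lie? The transition state lies at 32% of the stretch of the path in which the bonds change. How high is it? The calculation finds a 12.7 kcal/mol barrier above the complex of the two partners, in electronic energy at B3LYP-D3(BJ)/def2-SVP in the gas phase. Beside that figure stands a 14.1 kcal/mol barrier above the complex of the two partners, in electronic energy at ωB97M-V/def2-TZVP//B3LYP-D3(BJ)/def2-SVP in the gas phase.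

How far have the two forming bonds come at the transition state, taken as a pair? At the transition state the two forming bonds stand, on average, at 26% of their change in bond order; under 40% counts as early and over 60% as late, so it is early; the per cent of the stretch measures something else, the place on the way. Along the path the bonds change in one stage.

The same two pairs of atoms, C3 with C4 and N8 with C2, are the ones to read once more, now near the far side of the stretch. 96% into the stretch of the path in which the bonds change, the electronic energy at B3LYP-D3(BJ)/def2-SVP in the gas phase stands at 32.6 kcal/mol below the complex of the two partners; C3-C4 is 1.54 Å long (bond order 0.96), N8-C2 is 1.70 Å long (0.87). At 96% of that stretch the path is not yet at its end: the energy there lies 19.3 kcal/mol above the minimum at the product end of the path. The calculation gives a reaction energy of -51.9 kcal/mol between the minima at the two ends of the path, in electronic energy at B3LYP-D3(BJ)/def2-SVP in the gas phase.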